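In `[CH2:2]=[N+:6]=[N-:1].COC(=O)[CH:9]=[C:7](C)C>>COC(=O)[C@H:9]1[N:1]=[N:6][CH2:2][C:7]1(C)C`, C9 carries the ester group and one hydrogen, C7 carries two methyl groups, and the diazo carbon C2 carries two hydrogens. The step drawn here, read from left to right, is a 1,3-dipolar cycloaddition of a diazo compound to an alkene. C2 and N1 are the two ends of the diazo unit, with N6 between them, while C7 and C9 are the two carbons of the double bond. The new bond C2-C7 forms and the new bond N1-C9 forms, closing a five-membered ring of C9, N1, N6, C2 and C7. In the same step, C7-C9 drops to a single bond and C2-N6 drops to a single bond. The product keeps the ester group on C9, next to N1, and both methyl groups on C7, next to C2.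

A chemist looking at this drawing would ask what those groups do to the climb. The forecaster reasoned that the ester group on C9 would pull the barrier down against a plain alkene. It reasoned that the two methyl groups on C7 would push it up, since they stand where the dipole must approach most closely and should leave the alkene less electron-poor. The forecaster concluded that the barrier would sit somewhat above that of a simple activated alkene. The forecaster judged that the reaction should run downhill, with two pi bonds traded for two sigma bonds as the ring closes.

Before any figure, the ground rules: barriers are counted from the separated molecules; unless something else is named they are given in electronic energy, in the gas phase, at ωB97M-V/def2-TZVP//B3LYP-D3(BJ)/def2-SVP. On that footing the step costs a 15.3 kcal/mol barrier in electronic energy above the separated molecules at ωB97M-V/def2-TZVP//B3LYP-D3(BJ)/def2-SVP in the gas phase. The blind forecast of 14.0 kcal/mol for the barrier in electronic energy above the separated molecules at ωB97M-V/def2-TZVP//B3LYP-D3(BJ)/def2-SVP in the gas phase came out 1.3 kcal/mol too low, which counts as a hit.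

The two partners also offer a second place to start the count, the complex they form. The same saddle point then has a 19.6 kcal/mol barrier in electronic energy above the complex of the two partners at ωB97M-V/def2-TZVP//B3LYP-D3(BJ)/def2-SVP in the gas phase. Next, the distance between the two zeros. Counted from the complex of the two partners the barrier in electronic energy at B3LYP-D3(BJ)/def2-SVP in the gas phase is 5.9 kcal/mol higher than counted from the separated molecules. One caution: in a basis of this size each partner borrows the other's basis functions once the two are close, which lowers the complex and the transition state by a few kcal/mol against the separated molecules (basis-set superposition).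

Now keep the structures and change the method. With the saddle point and the minima on both sides kept as optimised at B3LYP-D3(BJ)/def2-SVP, the barrier in electronic energy above the separated molecules in the gas phase comes to 12.3 kcal/mol at B3LYP-D3(BJ)/def2-SVP, 14.4 kcal/mol at B3LYP-D3(BJ)/def2-TZVP, 11.5 kcal/mol at PBE0-D3(BJ)/def2-SVP, 15.2 kcal/mol at ωB97X-D/6-311+G(d,p) and 15.3 kcal/mol at ωB97M-V/def2-TZVP. Taken one at a time, set against B3LYP-D3(BJ)/def2-SVP, B3LYP-D3(BJ)/def2-TZVP//B3LYP-D3(BJ)/def2-SVP raises the barrier, counted from the separated molecules, by 2.2 kcal/mol, both in electronic energy in the gas phase. Next, set against B3LYP-D3(BJ)/def2-SVP, PBE0-D3(BJ)/def2-SVP//B3LYP-D3(BJ)/def2-SVP moves the barrier, counted from the separated molecules, by 0.8 kcal/mol, which counts as about the same, both in electronic energy in the gas phase. The third comparison runs the same way round: set against B3LYP-D3(BJ)/def2-SVP, ωB97X-D/6-311+G(d,p)//B3LYP-D3(BJ)/def2-SVP raises the barrier, counted from the separated molecules, by 2.9 kcal/mol, both in electronic energy in the gas phase.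

Solvent comes last. For toluene, going from the gas phase to a conductor-like polarizable continuum model of toluene at B3LYP-D3(BJ)/def2-SVP, in electronic energy, moves the barrier, counted from the separated molecules, by 0.1 kcal/mol, which counts as about the same, and going from the gas phase to the SMD (solvation model based on density) continuum model of toluene at B3LYP-D3(BJ)/def2-SVP, in electronic energy, moves the barrier, counted from the separated molecules, by 0.5 kcal/mol, which counts as about the same. For acetonitrile, going from the gas phase to a conductor-like polarizable continuum model of acetonitrile at B3LYP-D3(BJ)/def2-SVP, in electronic energy, moves the barrier, counted from the separated molecules, by 0.3 kcal/mol, which counts as about the same.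

That leaves the question of where the step leads. The step delivers a reaction energy in electronic energy between the separate, relaxed molecules of the two sides at ωB97M-V/def2-TZVP//B3LYP-D3(BJ)/def2-SVP in the gas phase that comes to -33.2 kcal/mol. The blind forecast of -38.0 kcal/mol for the reaction energy in electronic energy between the separate, relaxed molecules of the two sides at ωB97M-V/def2-TZVP//B3LYP-D3(BJ)/def2-SVP in the gas phase came out 4.8 kcal/mol too low. The path shows a reaction energy in electronic energy between the minima at the two ends of the path at ωB97M-V/def2-TZVP//B3LYP-D3(BJ)/def2-SVP in the gas phase that comes to -29.0 kcal/mol. The same path shows a reaction energy in electronic energy between the minima at the two ends of the path at B3LYP-D3(BJ)/def2-SVP in the gas phase that comes to -20.2 kcal/mol.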